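`C[S@:3](=[O:8])[C@@:9]1(c2ccccc2)CCC[CH2:2]1`

Reading the drawing for my own later use: C9 carries a phenyl group and the sulfinyl sulfur S3, S3 bears a methyl group and O8, and the ring neighbour C2 is a methylene carbon with H2 as one of its two hydrogens: `C[S@:3](=[O:8])[C@@:9]1(c2ccccc2)CCC[CH2:2]1>>C[S:3][OH:8].c1ccc([C:9]2=[CH:2]CCC2)cc1`.

As drawn, from left to right, this step is a sulfoxide syn elimination.

The left side is one molecule, `C[S@](=O)C1(c2ccccc2)CCCC1`: a ring of five carbons with the phenyl and methylsulfinyl groups both on the same carbon. The right side is two molecules. `C[S:3][OH:8]` is methanesulfenic acid, with a methyl group on sulfur and a hydrogen on oxygen. `[CH:2]1=[C:9](c2ccccc2)CCC1` is phenylcyclopentene, a ring of five carbons holding one double bond. Every heavy atom on the left turns up in one of these two: S3 and O8 with the methyl group, C2 and C9 with the ring and the phenyl group. C9-S3 is the one bond joining those two sets of atoms on the left, and it is gone on the right. H2-C2 is gone as well. H2-O8 is new on the product side. C2-C9, single on the left, rises to a double bond, and that double bond bears the phenyl group directly. The sulfur-oxygen bond is drawn double on the left and single on the right. No atom carries a formal charge on either side. S3 is drawn as a stereocentre on the left; the right side has none.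

The two reaction energies told here are taken between the separate, relaxed molecules of the two sides, as the product side's energy less the reactant side's; the class is one in which one molecule becomes two; geometries, harmonic frequencies and energies are all computed at B3LYP-D3(BJ)/def2-SVP in the gas phase; free energies are for ideal gases at 298.15 K, each species at 1 atm. This step has an electronic reaction energy of 9.4 kcal/mol; in free energy it stands at -5.7 kcal/mol: a correction of -15.1 kcal/mol. One molecule ends as two, so vibration has turned into free motion: the entropy term alone comes to -13.0 kcal/mol; zero-point energy and thermal enthalpy make up the other -2.1 kcal/mol of the correction. Leaving the class aside and counting all 8,144 computed steps in which one molecule becomes two, none larger than 24 non-hydrogen atoms, the median correction is -15.1 kcal/mol, four in five from -17.1 kcal/mol to -13.3 kcal/mol; for a step whose class is not counted, that gives: electronic reaction energy less 15.1 kcal/mol, margin 2.0 kcal/mol. The margin is too narrow for some kinds of splitting, though, which take off about 18 kcal/mol. Within the class, over 93 counted steps, the correction has its median at -15.5 kcal/mol; -17.1 kcal/mol to -14.4 kcal/mol holds four of five; the step told here stands inside that range. To estimate the reaction energy in free energy of a further step of this class, take 15.5 kcal/mol off its electronic reaction energy and allow 1.6 kcal/mol, that range's farthest reach from its median; both margins are on the correction between the two kinds of energy, neither on the level's own error. On this step the rule by the count of molecules gives -5.7 kcal/mol, which is the computed value to the tenth. The class's rule yields 9.4 kcal/mol less 15.5 kcal/mol, that is -6.1 kcal/mol, and leaves 0.4 kcal/mol to the computed -5.7 kcal/mol: inside the class's margin of 1.6 kcal/mol; of the two the rule by the count of molecules lands nearer.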